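`CC(C)(C)[S@:2](=[O:4])[S:7][CH2:5]c1cccc(Cl)c1`

Two groups sit next to the reacting atoms in this drawing, a tert-butyl group on S2 and a meta-chlorophenyl group on C5: `CC(C)(C)[S@:2](=[O:4])[S:7][CH2:5]c1cccc(Cl)c1>>CC(C)(C)[S:2][OH:4].Clc1cccc([CH:5]=[S:7])c1`.

As drawn, from left to right, this step is a syn elimination of a thiosulfinate over five centres, giving a thiocarbonyl compound and a sulfenic acid.

The starting molecule has two sulfur atoms bonded to each other, with an oxygen on one of them. S2 has three partners as drawn: the tert-butyl group, O4 through a double bond, and S7. It is also drawn with a fixed configuration, which makes it a stereocentre at sulfur. S7 has two partners, S2 and C5. C5 is a methylene carbon: besides S7 it holds the aryl group, H5 and one further hydrogen. The chlorine stands on the benzene ring, meta to the ring carbon that carries C5.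

The hydrogen H5 passes from C5 to O4: the C5-H5 bond breaks and the H5-O4 bond forms. The S7-S2 bond breaks as well, and this gives two separate molecules. At the saddle point the reacting atoms H5, O4, S2, S7 and C5 form a ring of five atoms. The S2-O4 bond drops to a single bond in the sulfenic acid `CC(C)(C)[S:2][OH:4]`, where S2 has two partners, the tert-butyl group and O4, and O4 carries the former H5. The C5-S7 bond rises to a double bond in the thiocarbonyl compound `[S:7]=[CH:5]c1cccc(Cl)c1`, where S7 is a terminal sulfur with C5 as its one partner.

One level serves throughout, B3LYP-D3(BJ)/def2-SVP, and the energies are electronic; as its zero a barrier has the reactant at its lowest located minimum; every structure stays as optimised in the gas phase; a solvent model changes the energy alone.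

This step has a barrier of 15.6 kcal/mol in a conductor-like polarizable continuum model of acetonitrile and one of 15.1 kcal/mol in the SMD (solvation model based on density) continuum model of acetonitrile; the shift with the change of model is -0.5 kcal/mol.

In the class as counted, 96 steps, the same change of model shifts the barrier by -0.5 kcal/mol in the median, and by -0.7 kcal/mol to -0.3 kcal/mol in eight of ten; this step belongs to those counted and lies within that span.

When a further step of the class is taken up, the barrier in the conductor-like model of acetonitrile less 0.5 kcal/mol serves as the estimate of the one in the SMD model of acetonitrile; the margin on that is 0.2 kcal/mol, the span's greatest distance from the median; what the margin covers is the shift's spread among the counted steps, not a model's error.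

Put to this step, the rule gives 15.6 kcal/mol less 0.5 kcal/mol, or 15.1 kcal/mol: to the tenth the barrier computed in the SMD model of acetonitrile; with nothing taken off the gap would be 0.5 kcal/mol. The def2-SVP basis is too small for the bonds of oxidised sulfur. On the same geometries the more reliable ωB97M-V/def2-TZVP puts this step's gas-phase barrier 9.3 kcal/mol higher than B3LYP-D3(BJ)/def2-SVP does.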